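What bonds have to be made and broken to get from one side to the other in `CO[C:9](=[O:7])[N-:2][N+:8]#[C:6]c1cccc(F)c1>>CO[c:9]1[o:7][c:6](-c2cccc(F)c2)[n:8][n:2]1`?

Nothing has to be broken outright; the bond to be made is C6-O7, from the carbon C6 to the carbonyl oxygen O7. As drawn, from left to right, this step is a ring closure of an N-acyl nitrile imine to a 1,3,4-oxadiazole. The ring closes through the carbonyl oxygen of the alkoxycarbonyl group on nitrogen, not through that group's alkoxy oxygen.

The reactant is an open chain with two formal charges, a negative one on N2 and a positive one on N8. N2 bears the methoxycarbonyl group, whose carbon is C9; O7 is drawn double to C9, and the methoxy group sits on C9 as well. N8 is drawn triple to C6, and C6 carries the meta-fluorophenyl group. The product is neutral as drawn, with a ring of five atoms: O7, C6, N8, N2 and C9 in turn. C9-O7 drops to a single bond. N2-C9 rises to a double bond. C6-N8, drawn triple in the reactant, is drawn double in the product.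

Barriers are heights above the reactant at its lowest located minimum; every structure stays as optimised in the gas phase; a solvent model changes the energy alone; the barriers told here are electronic energies, all at B3LYP-D3(BJ)/def2-SVP. For this step a barrier of 11.5 kcal/mol in the gas phase stands beside one of 12.2 kcal/mol in a conductor-like polarizable continuum model of toluene, and the shift is +0.7 kcal/mol. Looking at all 134 counted steps of this class, this change of medium moves the barrier by +0.8 kcal/mol in the median; +0.3 kcal/mol to +1.0 kcal/mol covers eight of ten steps; this step belongs to those counted and lies within that span. Should a further step of the class come up, the class's rule gives that step's barrier in the conductor-like model of toluene as the one in the gas phase plus 0.8 kcal/mol, the margin being 0.5 kcal/mol (so far does the span reach from its median); no error of a continuum model is in that margin, only the spread of the shift; with 0.5 kcal/mol of margin on 0.8 kcal/mol, eight cases of ten share the sign of the shift, while its size runs from +0.3 kcal/mol to +1.0 kcal/mol. With this step's own numbers the rule reads 11.5 kcal/mol plus 0.8 kcal/mol, or 12.3 kcal/mol; computed in the conductor-like model of toluene, the barrier is 12.2 kcal/mol, so that 0.1 kcal/mol lies between the two, inside the margin; had nothing been added, 0.7 kcal/mol would lie between the two.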